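`FC(F)[C:10]1=[CH:3][C:8](=[O:2])[C:7](=[O:1])[O:6]1>>FC(F)[C:10]([CH:3]=[C:8]=[O:2])=[O:6].[C-:7]#[O+:1]`

`CC(C)[C:10]1=[CH:3][C:8](=[O:2])[C:7](=[O:1])[O:6]1>>CC(C)[C:10]([CH:3]=[C:8]=[O:2])=[O:6].[C-:7]#[O+:1]`

As drawn, from left to right, either reaction is a loss of carbon monoxide from a furan-2,3-dione to an alpha-oxoketene.

The single change between the two structures is the group on C10: the difluoromethyl member carries a difluoromethyl group there, the isopropyl member an isopropyl group. The rest of the drawing is common to both. Each starting material is a five-membered ring of C10, C3, C8, C7 and O6. C10 and C3 share the ring double bond, C8 carries the ketone oxygen O2, and C7 carries O1 and is joined to the ring oxygen O6 as a cyclic ester.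

In both reactions two bonds break, O6-C7 and C7-C8, and no bond forms. C7 comes out of the ring with O1 still on it, C7-O1 rises to a triple bond, and this pair is the carbon monoxide. O6 stays on C10, and O6-C10 rises to a double bond, the ketone of the product. C3-C10 drops to a single bond. C8-C3 rises to a double bond, and C3, C8 and O2 make up the ketene end of the chain. The changed group stands on neither breaking bond: C10 keeps it, and C10 is next to O6, one end of O6-C7. In each product the group sits on the ketone carbon C10, and C3 links that ketone to the ketene.

No lower barrier is named where the two lie within 1.0 kcal/mol; no structure is optimised anew for either level: the geometries are those of B3LYP-D3(BJ)/def2-SVP; a barrier means, for both members, the height above the reactant at its lowest located minimum; the barriers are given in electronic energy, in the gas phase.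

The barriers at B3LYP-D3(BJ)/def2-SVP are 23.9 kcal/mol for the difluoromethyl member and 28.4 kcal/mol for the isopropyl member, a gap of 4.5 kcal/mol with the difluoromethyl member as the lower.

At B3LYP-D3(BJ)/def2-TZVP, the difluoromethyl member has a barrier of 20.4 kcal/mol and the isopropyl member one of 24.9 kcal/mol: the difluoromethyl member has the lower barrier, by 4.5 kcal/mol.

With the change of level the difluoromethyl member's barrier moves by -3.5 kcal/mol and the isopropyl member's by -3.5 kcal/mol: taken as the isopropyl member's barrier less the difluoromethyl member's, the gap is +4.5 kcal/mol before the change and after, the same to the tenth.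

Taking the counted pairs of the class together, 391 pairs of 284 reactions, barriers move by 3.5 kcal/mol in the median, gaps by 0.2 kcal/mol, each taken without its sign; in eight of ten pairs the gap moves by 0.7 kcal/mol at most; of the 226 pairs whose gap is called at B3LYP-D3(BJ)/def2-SVP, the order at B3LYP-D3(BJ)/def2-TZVP is the same in 209, the reverse in none and too close to call in 17; this pair is one of those counted.

Turning to a further pair of the class, the estimate of the gap at B3LYP-D3(BJ)/def2-TZVP is the gap at B3LYP-D3(BJ)/def2-SVP, to within 0.7 kcal/mol in eight cases of ten; against a gap's 0.2 kcal/mol, a barrier's own median move is 3.5 kcal/mol: twice as much or more; none of these numbers says how accurate either level is.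

This pair's own move of the gap, 0.0 kcal/mol, lies within the 0.7 kcal/mol that covers eight cases of ten; the order of the two holds, with the difluoromethyl member the lower at B3LYP-D3(BJ)/def2-SVP as at B3LYP-D3(BJ)/def2-TZVP.

How often such an estimate holds was counted on some computed cases of the class; for further cases it may hold less often.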